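`Br[c:9]1o[cH:4][cH:7][cH:2]1.c1csc([CH:8]=[O:3])c1`

How high is the barrier of this step, and what margin do I keep on a further step of its class?

Start with the ring of atoms in which the bonds change: at the saddle point, the six reacting atoms C4, C7, C2, C9, O3 and C8 make up that ring in the reaction `Br[c:9]1o[cH:4][cH:7][cH:2]1.c1csc([CH:8]=[O:3])c1>>Br[C@:9]12O[C@H:4]([CH:7]=[CH:2]1)[C@@H:8](c1cccs1)[O:3]2`. As drawn, from left to right, this step is a hetero-Diels-Alder reaction of a diene with a heterodienophile.

The diene is `Br[c:9]1[cH:2][cH:7][cH:4]o1`, a furan: a five-membered ring of one oxygen and four carbons, with double bonds drawn at C9-C2 and C4-C7. Bromine sits on C9, beside the ring oxygen. C4, on the other side of that oxygen, bears a hydrogen. The heterodienophile is `[O:3]=[CH:8]c1cccs1`, an aldehyde: C8 carries a hydrogen and a thiophene ring, and is doubly bonded to O3.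

C4-C8 forms between a furan carbon and the aldehyde carbon. C9-O3 forms between the bromine-bearing carbon and the aldehyde oxygen. C4-C7 drops to a single bond, C2-C9 drops to a single bond, and C8-O3 drops to a single bond. C7-C2 rises to a double bond. In the product `Br[C@@:9]12[CH:2]=[CH:7][C@@H:4](O1)[C@@H:8](c1cccs1)[O:3]2`, a new bridge of C8 and O3 spans C4 and C9, and C9 now bears bromine and two oxygens.

Measured from the separated molecules, the two barriers share one level, B3LYP-D3(BJ)/def2-SVP, which also gave geometries and harmonic frequencies; each gas counts as ideal, 1 atm, 298.15 K; in this class two molecules meet at the saddle point. A Gibbs free energy of activation adds to the electronic barrier the changes in zero-point energy, thermal enthalpy and, times minus the temperature, entropy. In free energy the barrier of this step reads 41.2 kcal/mol, in electronic energy 26.9 kcal/mol: they differ by the correction, +14.3 kcal/mol. Taken alone the entropy term amounts to +13.9 kcal/mol; joining two freely moving molecules into one unit at the saddle point trades translation and rotation for vibration. Over 630 counted steps of the class: a median correction of +15.1 kcal/mol, +14.2 kcal/mol to +15.9 kcal/mol for four in five; this step's correction lies inside that range. An estimate for a further step of the class: its electronic barrier and 15.1 kcal/mol on top, give or take 0.9 kcal/mol; at least four counted steps in five bear that out. Checked on this step itself: 42.0 kcal/mol from the rule, 41.2 kcal/mol from the calculation, a distance of 0.8 kcal/mol, inside the margin.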